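A: On seeing `C1CN(CC[N:1]1[C@@H]1COc2ccccc2-c2c(c3c(n2C1)cc(C(O)=O)cc3)C1CCCCC1)C.C[CH2:3][Br:6]>>C(=O)(O)c1cc2c(c(C3CCCCC3)c3-c4c(cccc4)OC[C@@H]([N+:1]4([CH2:3]C)CCN(CC4)C)Cn32)cc1.[Br-:6]`, the forecaster thought that N1 would attack C3 from the back and expel bromide.

A: In kind, the step is a halide displacement at carbon by a tertiary amine.

B: Which bonds are involved, and what surrounds them?

A: N1-C3 forms and C3-Br6 breaks. In the substrate, N1 carries three carbon groups. In the bromoethane, C3 is the methylene carbon, bonded to Br6 and to a methyl group.

B: What should that cost?

A: The forecaster reasoned that pulling the developing charges apart would be costly. It argued that N1 would be a hard nucleophile to reach. It also thought that the methyl group next to C3 would get in the way.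

B: Would anything work the other way?

A: The forecaster expected some relief from the alkyl-rich amine, from bromide as a leaving group and from the large polarizable framework.

B: And what shape should the transition state have?

A: The forecaster reasoned that C3-Br6 would have to stretch well beyond its normal length for the ion pair to become favourable. N1-C3 was expected to stay clearly longer than a finished ammonium bond. The forecaster assumed that the groups on N1 would prevent a closer approach.

B: Where do the numbers come from?

A: Both energies and geometries were computed with a neural network potential, OrbMol v2.

A: The measure is gas-phase electronic energy, from the partners' complex, unless said otherwise.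

B: How high is the step?

A: The computation gives a barrier of 35.0 kcal/mol. The blind guess of 27.0 kcal/mol for the barrier ended up 8.0 kcal/mol too low. The path was followed from one starting conformer.

B: How far have the two bonds changed at the transition state?

A: GFN2-xTB supplied the Wiberg bond orders and the charges. The optimised structure shows N1-C3 with a bond order of 0.33 in the transition structure, beside C3-Br6 with a bond order of 0.52.

B: Now the lengths, with the breaking bond.

A: Here the calculation returns C3-Br6 of length 1.95 Å at the reactant end and C3-Br6 at 2.56 Å at the saddle point. The guess of 2.55 Å for C3-Br6 proved 0.01 Å too short.

B: And the forming bond?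

A: The computed geometries show N1-C3 measuring 2.05 Å in the transition structure and N1-C3 at 1.53 Å at the end of the path. The blind forecast of 2.05 Å for N1-C3 in the transition structure came out right to the printed digit. The potential was built to copy ωB97M-V in def2-TZVPD.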